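The groups at the reacting atoms can be read off the drawing `CC(C)/[CH:2]=[CH:3]/[CH2:8][SiH3:6]>>CC(C)[C@H:2]([CH:3]=[CH2:8])[SiH3:6]`: on the left, C2 carries an isopropyl group and one hydrogen, C3 carries one hydrogen, and C8 carries two hydrogens and the silyl group, whose silicon, Si6, bears three hydrogens. As drawn, from left to right, this step is a 1,3-silyl shift of an allylsilane. The reactant is an open chain with a double bond between C2 and C3, drawn trans, with the isopropyl group at one end and the silylmethyl arm at the other. The product is a terminal alkene with C8 as its methylene end, and C2 is a stereocentre bearing hydrogen, the isopropyl group, the silyl group and a vinyl group. Si6-C2 is the new bond and Si6-C8 is lost, as silicon passes from C8 to C2. C3-C2 drops to a single bond, and C8-C3 rises to a double bond.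

Electronic energies in the gas phase are used throughout; by reaction energy is meant the difference between the reactant and the product, each at its lowest located minimum; both levels are run on one set of geometries, from B3LYP-D3(BJ)/def2-SVP. The reaction energy of this step is 6.5 kcal/mol at B3LYP/def2-SVP, 3.9 kcal/mol at B3LYP-D3(BJ)/def2-SVP, a shift of -2.6 kcal/mol. Among the 227 steps counted for this class, the shift has a median of -2.0 kcal/mol, eight of ten from -2.8 kcal/mol to -0.7 kcal/mol; this step, one of those counted, lies inside that span. With a further step of this class in hand, the class's rule gives its reaction energy at B3LYP-D3(BJ)/def2-SVP as the one at B3LYP/def2-SVP less 2.0 kcal/mol, allowing 1.3 kcal/mol, as far as that span reaches from the median; what the margin covers is the shift's spread among the counted steps, not the error of either level. Worked on this step, 6.5 kcal/mol less 2.0 kcal/mol makes 4.5 kcal/mol; the calculation at B3LYP-D3(BJ)/def2-SVP has 3.9 kcal/mol; 0.6 kcal/mol apart, inside the margin.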